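`C[Si](C)(C)[C@@H:7]1[C:1](=O)[CH:4]=[C:2]1F>>C[Si](C)(C)/[CH:7]=[C:2](\F)[CH:4]=[C:1]=O`

`COC[C:2]1=[CH:4][C:1](=O)[C@@H:7]1[Si](C)(C)C>>COC/[C:2]([CH:4]=[C:1]=O)=[CH:7]\[Si](C)(C)C`

The two reactions shown share their class: either one, taken from left to right as drawn, is an electrocyclic ring opening of a cyclobutenone to a vinylketene.

The fluoro member and the methoxymethyl member differ in one group, the one on C2: a fluorine atom in the fluoro member, a methoxymethyl group in the methoxymethyl member. On the left-hand side of each reaction stands a four-membered carbocycle bearing a ketone carbonyl and a trimethylsilyl group on adjacent ring carbons. Its ring atoms run C1, C4, C2, C7, with the carbonyl on C1, the ring double bond between C4 and C2, and the trimethylsilyl group on C7. On the right-hand side stands an open chain, with C7, C2, C4 and C1 in a row and the ketene carbonyl at C1. For both reactions the same changes separate the two sides. C1-C7 breaks, and the ring is gone. C2-C7 rises to a double bond, C1-C4 rises to a double bond, and C4-C2 drops to a single bond. On each side the fluorine atom of the fluoro member is bound directly to C2, an atom whose bonds change, and C2 stands next to C7, one end of the bond that breaks. In the methoxymethyl member a methylene carbon is bound to C2 on each side, and the methoxy oxygen is bound to that methylene.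

The same structures, those optimised in the gas phase, are used in both media; the level B3LYP-D3(BJ)/def2-SVP and electronic energy are common to the four reaction energies; reaction energies are ranked with their signs, the more negative being the lower, and not ranked at 1.0 kcal/mol or less apart; a reaction energy is, for both members, the difference between the reactant and the product, each at its lowest located minimum, left-hand side subtracted from right-hand side.

In the gas phase, -6.2 kcal/mol is computed as the reaction energy of the fluoro member, -3.8 kcal/mol as that of the methoxymethyl member; the difference comes to 2.4 kcal/mol, and the lower value belongs to the fluoro member.

Taken in a conductor-like polarizable continuum model of acetonitrile, the reaction energy is -4.7 kcal/mol in the fluoro member's case and -2.0 kcal/mol in the methoxymethyl member's; the difference comes to 2.7 kcal/mol, and the lower value belongs to the fluoro member.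

Subtracting the fluoro member's reaction energy from the methoxymethyl member's gives the energy of a formal exchange: the methoxymethyl member's reaction forwards, the fluoro member's backwards.

As the medium changes, the fluoro member's reaction energy shifts by +1.5 kcal/mol, the methoxymethyl member's by +1.8 kcal/mol: the difference goes from +2.4 kcal/mol to +2.7 kcal/mol, a change of 0.3 kcal/mol.

The count for this class covers 275 pairs built from 256 reactions: this change of medium shifts a reaction energy by 1.8 kcal/mol and the difference within a pair by 0.5 kcal/mol, median sizes; in eight pairs out of ten the difference changes by at most 1.0 kcal/mol; for the 198 pairs that can be ranked in the gas phase, the ranking in the conductor-like model of acetonitrile is the same in 184, reversed in none and too close to call in 14; this pair was itself counted.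

For a pair of the class that was not counted, take the difference in the conductor-like model of acetonitrile to be its value in the gas phase: within 1.0 kcal/mol of that value eight times out of ten; in 184 of the 198 ranked pairs the lower member stays the same; for a single reaction energy the median shift is 1.8 kcal/mol, two times the difference's 0.5 kcal/mol or more; what is measured is the change of medium, not the error of the continuum model.

Held against that rule, this pair's difference changes by 0.3 kcal/mol, within the rule's 1.0 kcal/mol; the ranking is the same both times: the fluoro member lies lower in the gas phase and in the conductor-like model of acetonitrile.

How often such an estimate holds was counted on some computed cases of the class; for further cases it may hold less often.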